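`C[C:5](=[CH2:4])[CH-:7][N+:8](Cc1ccccc1)=[CH2:3]>>C[C:5]1=[CH:7][N:8](Cc2ccccc2)[CH2:3][CH2:4]1`

`C[C:5](=[CH2:4])[CH-:7][N+:8](c1ccc(C#N)cc1)=[CH2:3]>>C[C:5]1=[CH:7][N:8](c2ccc(C#N)cc2)[CH2:3][CH2:4]1`

Each of the two reactions drawn here, read from left to right, is a 1,5-electrocyclisation of a C-vinyl azomethine ylide.

The single change between the two structures is the group on N8: a benzyl group in the benzyl member, a 4-cyanophenyl group in the 4-cyanophenyl member. Each reactant is an open chain of five atoms, C4, C5, C7, N8 and C3, with a methyl group on C5. C4 is a terminal methylene carbon, double-bonded to C5. C7 carries one hydrogen and the formal negative charge. N8 carries the formal positive charge and is double-bonded to the methylene carbon C3. In both members C3-C4 forms, linking the two ends of the chain, and no bond breaks. N8-C3 drops to a single bond, C5-C4 drops to a single bond, and C7-C5 rises to a double bond. The varied group is attached to N8, which is next to C3, one end of the new bond. In the benzyl member a methylene carbon links N8 to the phenyl ring; in the 4-cyanophenyl member a ring carbon is bonded directly to N8, with the cyano group at the opposite ring position. Each product is neutral, with a five-membered ring holding one nitrogen and one carbon-carbon double bond.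

A barrier means, for both members, the height above the reactant at its lowest located minimum; two barriers that lie 1.0 kcal/mol or less apart count as too close to call; all barriers here are electronic energies in the gas phase; one set of geometries, from B3LYP-D3(BJ)/def2-SVP, serves both levels.

At B3LYP-D3(BJ)/def2-SVP the calculation gives 9.9 kcal/mol for the benzyl member and 7.4 kcal/mol for the 4-cyanophenyl member: the two lie 2.5 kcal/mol apart, and the 4-cyanophenyl member has the lower barrier.

At ωB97M-V/def2-TZVP, the benzyl member has a barrier of 9.1 kcal/mol and the 4-cyanophenyl member one of 7.8 kcal/mol; the gap is 1.3 kcal/mol, and the lower barrier is the 4-cyanophenyl member's.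

Between B3LYP-D3(BJ)/def2-SVP and ωB97M-V/def2-TZVP the two barriers move by -0.8 kcal/mol (the benzyl member) and +0.4 kcal/mol (the 4-cyanophenyl member); with its sign, as the 4-cyanophenyl member's barrier less the benzyl member's, the gap reads -2.5 kcal/mol and then -1.3 kcal/mol: a move of 1.2 kcal/mol.

For the 123 pairs counted in this class, which 79 reactions make up, barriers move by 0.8 kcal/mol in the median, gaps by 0.3 kcal/mol, each taken without its sign; in eight of ten pairs the gap moves by 1.1 kcal/mol at most; among the 61 pairs with a called gap at B3LYP-D3(BJ)/def2-SVP the order is the same at ωB97M-V/def2-TZVP for 50, the other way round for none and too close to call for 11; this pair is one of those counted.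

When a further pair of the class is taken up, take the gap at B3LYP-D3(BJ)/def2-SVP as the estimate of the gap at ωB97M-V/def2-TZVP, usually to within 1.1 kcal/mol; the barriers themselves move at least twice as far: 0.8 kcal/mol in the median against 0.3 kcal/mol; the 1.1 kcal/mol comes from the spread of the gaps' moves and holds nothing of the error of either level.

This pair's gap moves by 1.2 kcal/mol, beyond the 1.1 kcal/mol that eight of ten keep; the pair's order holds: the 4-cyanophenyl member has the lower barrier at B3LYP-D3(BJ)/def2-SVP and at ωB97M-V/def2-TZVP.

How often such an estimate holds was counted on some computed cases of the class; for further cases it may hold less often.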